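`N#CC[N:4]=[N+:5]=[N-:3].C[C:2](Oc1ccccc1)=[CH2:7]`

What happens to the barrier and the transition state of an azide addition to an alkene when the phenoxy group on C2 is exchanged for a tert-butoxy group?

The reaction as drawn is `N#CC[N:4]=[N+:5]=[N-:3].C[C:2](Oc1ccccc1)=[CH2:7]>>C[C@@:2]1(Oc2ccccc2)[N:3]=[N:5][N:4](CC#N)[CH2:7]1`. The azide `N#CC[N:4]=[N+:5]=[N-:3]` carries a cyanomethyl group on N4, and N3 is its terminal nitrogen. The alkene `[CH2:7]=[C:2](C)Oc1ccccc1` has a bare methylene end at C7, while C2 carries a methyl group and the oxygen of the phenoxy group. In the second member the alkene is `[CH2:7]=[C:2](C)OC(C)(C)C`, where the tert-butoxy group takes the place of the phenoxy group on C2. N4-C7 forms, N3-C2 forms, and C7-C2 and N4-N5 each drop to a single bond. A five-membered ring closes in this way. The change therefore sits on C2, an atom that gains a bond, and what differs is the group attached to the oxygen on that carbon.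

The forecaster reasoned that the cyanomethyl group would make the azide the acceptor and the alkene the donor. It expected the barrier to depend on how strongly the oxygen would push electron density into the double bond. The forecaster argued that a tert-butoxy oxygen would keep its lone pairs for the alkene. It reasoned that a phenoxy oxygen would share its lone pair with the ring, and that C2 would carry positive charge less well there. The forecaster expected the tert-butoxy member to have the lower barrier, and it guessed a figure for the gap.

Unless the sentence names something else, read every energy as electronic energy at ωB97M-V/def2-TZVP on geometries from B3LYP-D3(BJ)/def2-SVP in the gas phase and every barrier as measured from the separated molecules. The blind forecast that the tert-butoxy member would have the lower barrier does not hold: the barrier in electronic energy above the separated molecules at ωB97M-V/def2-TZVP//B3LYP-D3(BJ)/def2-SVP in the gas phase for the phenoxy member, 22.7 kcal/mol, is lower than that for the tert-butoxy member, 24.2 kcal/mol. Now the size of the gap. The blind forecast of 1.5 kcal/mol for the gap by which the tert-butoxy member would lie below the other, both barriers taken in electronic energy above the separated molecules at ωB97M-V/def2-TZVP//B3LYP-D3(BJ)/def2-SVP in the gas phase, came out 3.0 kcal/mol too large. In the calculation, the barrier in electronic energy above the separated molecules at ωB97M-V/def2-TZVP//B3LYP-D3(BJ)/def2-SVP in the gas phase of the tert-butoxy member lies 1.5 kcal/mol above that of the phenoxy member.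

The next thing to ask about is the pair of new bonds, with N3-C2 at the atom that carries the group. In the optimised structures, N4-C7 at the transition state of the phenoxy member, 2.13 Å, and N3-C2, 2.16 Å, are about the same. For the other member, N4-C7 at the transition state of the tert-butoxy member, 2.13 Å, and N3-C2, 2.15 Å, are about the same. By bond order is meant the Wiberg bond order in the IAO basis, at B3LYP-D3(BJ)/def2-SVP. Setting the two saddle points side by side, the two members are about the same in the N4-C7 distance, the N3-C2 distance, the share of its change in bond order that N4-C7 has made and the share of its change in bond order that N3-C2 has made, all at the transition state. Along the path, the transition state is early in both members.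

The step ends in the ring `C[C@]1(Oc2ccccc2)CN(CC#N)N=N1` for the phenoxy member and in `CC(C)(C)O[C@]1(C)CN(CC#N)N=N1` for the tert-butoxy member. At that end, the reaction energy in electronic energy between the separate, relaxed molecules of the two sides at ωB97M-V/def2-TZVP//B3LYP-D3(BJ)/def2-SVP in the gas phase for the phenoxy member, -32.7 kcal/mol, and that for the tert-butoxy member, -32.0 kcal/mol, are about the same.

For comparison, the barrier in electronic energy above the separated molecules at B3LYP-D3(BJ)/def2-SVP in the gas phase for the phenoxy member, 14.6 kcal/mol, is lower than that for the tert-butoxy member, 16.6 kcal/mol.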